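Student: How does `CCCCC(=O)C=[N+]=[N-]` end up as `CCCCC=C=O` and `N#N`?

Tutor: Does the butyl group wait for the nitrogen to leave, or do both happen in the same motion? Start by labelling the atoms: `CCC[CH2:9][C:1](=O)[CH:3]=[N+:4]=[N-:8]`. C1 carries the carbonyl oxygen and binds two carbons: C9, the methylene carbon of the butyl group, and C3, which holds one hydrogen and the diazo unit, N4 and N8. In the product C9 sits on C3. One bond forms, C9-C3, and two break, C9-C1 and C3-N4. C1-C3 rises to a double bond, and N4 and N8 leave as dinitrogen. Which of these changes comes first, and what is moving at the top of the path?

Take the lengths of the two bonds that must break. The path opens with C3-N4 at 1.31 Å at the reactant end of the path and C9-C1 at 1.53 Å. At the saddle point the optimised structure has C9-C3 at 2.23 Å and C9-C1 at 1.59 Å and C3-N4 at 2.18 Å at the transition state. That structure has a single imaginary frequency of 280i cm-1, and of the stretching of the three forming and breaking bonds in the imaginary mode, C3-N4 makes up 73%. For the new bond, of the stretching of the three forming and breaking bonds in the imaginary mode, C9-C3 makes up 23%.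

How far has each bond come? For the answer, by bond order is meant the Wiberg bond order in the IAO basis, by charge the IAO charge, at B3LYP-D3(BJ)/def2-SVP. C3-N4 stands at 84% of its change in bond order at the transition state. Around the migrating carbon, C9-C3 stands at 17% of its change in bond order, and C9-C1 stands at 17% of its change in bond order. What about the two atoms of the breaking bond? On the nitrogen side the calculation places a charge of 0.26 e on N4 at the reactant end of the path beside a charge of 0.05 e on N4 at the transition state. On the carbon side it places a charge of -0.30 e on C3 at the reactant end of the path beside a charge of -0.23 e on C3 at the transition state.

Now back to your student's worry: does the butyl group wait? The path runs in one stage. As for the sequence, along the path C3-N4 changes before C9-C3, and along the path C3-N4 changes before C9-C1. Where between reactant and product does the saddle point lie? The three forming and breaking bonds have made 39% of their change in bond order on average at the transition state, and the saddle point is early.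

How high is the climb, and where does the step end? Now the energies: barriers are counted from the reactant at its lowest located minimum; unless something else is named they are given in enthalpy, in the gas phase, at ωB97M-V/def2-TZVP//B3LYP-D3(BJ)/def2-SVP. The step has a 30.7 kcal/mol barrier in enthalpy above the reactant at its lowest located minimum at ωB97M-V/def2-TZVP//B3LYP-D3(BJ)/def2-SVP in the gas phase. It closes with a -33.9 kcal/mol reaction energy in enthalpy between the separate, relaxed molecules of the two sides at ωB97M-V/def2-TZVP//B3LYP-D3(BJ)/def2-SVP in the gas phase.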